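`C[Si:3](C)(C)[CH2:6][C:9](c1cc(F)cc(F)c1)=[O:1]>>C[Si:3](C)(C)[O:1][C:9](c1cc(F)cc(F)c1)=[CH2:6]`

`C[Si:3](C)(C)[CH2:6][C:9](C1CC1)=[O:1]>>C[Si:3](C)(C)[O:1][C:9](C1CC1)=[CH2:6]`

Taken from left to right as drawn, the one reaction is a 1,3-shift of a silyl group from carbon to oxygen and so is the other.

Both reactions share the same four labelled atoms in the same sequence on the left-hand side: Si3 of a trimethylsilyl group is bonded to the methylene carbon C6, C6 is bonded to the carbonyl carbon C9, and C9 carries O1 by a double bond. Each left-hand side is therefore a ketone with the silyl group on the carbon beside the carbonyl carbon. Each right-hand side is a silyl enol ether with C6 as its terminal methylene carbon. The right-hand side has the new bond Si3-O1, and Si3-C6 is lost. C6-C9 rises to a double bond, and C9-O1 drops to a single bond. These changes are the same in the 3,5-difluorophenyl member and the cyclopropyl member. The one group that differs is the substituent on C9. The 3,5-difluorophenyl group is a benzene ring with two fluorine atoms, and the cyclopropyl group is a three-membered carbon ring. On both sides of each reaction the group sits directly on C9, an atom whose bonds change, and it stands next to C6 and O1. The two fluorine atoms of the 3,5-difluorophenyl member lie further off, on ring carbons that carry none of the changing bonds.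

One definition serves both members: right-hand side less left-hand side, taken between the reactant and the product, each at its lowest located minimum; neither the level nor the medium changes: each number is a reaction energy at B3LYP-D3(BJ)/def2-SVP in the gas phase; lower means more negative or less positive, and a lower member is named only where the two differ by more than 1.0 kcal/mol; the same structures, optimised at B3LYP-D3(BJ)/def2-SVP, are used for both kinds of energy, and the harmonic frequencies come from that level; the zero-point-corrected energy of a molecule is its electronic energy together with what its harmonic vibrations hold at absolute zero. For the reaction energy in electronic energy the calculation returns -7.2 kcal/mol for the 3,5-difluorophenyl member and -5.8 kcal/mol for the cyclopropyl member; the two differ by 1.4 kcal/mol, with the 3,5-difluorophenyl member the lower. In the zero-point-corrected energy, -7.4 kcal/mol is computed as the reaction energy of the 3,5-difluorophenyl member, -6.0 kcal/mol as that of the cyclopropyl member, so that the 3,5-difluorophenyl member lies 1.4 kcal/mol lower. The difference, the cyclopropyl member's reaction energy less the 3,5-difluorophenyl member's, is what a formal exchange would cost or give: the cyclopropyl member's reaction forwards together with the 3,5-difluorophenyl member's backwards. The shifts from electronic energy to the zero-point-corrected energy are -0.2 kcal/mol (the 3,5-difluorophenyl member) and -0.2 kcal/mol (the cyclopropyl member); the difference is +1.4 kcal/mol both times: unchanged to the tenth. For 196 pairs from 185 reactions of the class, signs aside, the median is 0.2 kcal/mol for a reaction energy's shift and 0.2 kcal/mol for a difference's change, and 0.4 kcal/mol bounds the change in eight pairs out of ten; ranking is possible in electronic energy for 145 pairs: in the zero-point-corrected energy the ranking comes out the same in 143, opposite in none, too close to call in 2; this pair was itself counted. In the case of one more pair from this class, the difference in electronic energy serves as the estimate in the zero-point-corrected energy, to within 0.4 kcal/mol eight times out of ten; in 143 of the 145 ranked pairs the lower member stays the same; for a single reaction energy the median shift, 0.2 kcal/mol, is not above the 0.2 kcal/mol by which a difference changes; the accuracy of the harmonic treatment is not what these counts test. The rule holds exactly here: the difference is the same to the tenth at both settings; the 3,5-difluorophenyl member stays the lower member, in electronic energy and in the zero-point-corrected energy.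

How often such an estimate holds was counted on some computed cases of the class; for further cases it may hold less often.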